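`FC(F)(F)[C:4](=[CH2:3])/[C:8](Cl)=[CH:5]\[CH3:9]`

The first thought on seeing these structures would concern the hydrogen H9 and the two chain ends it would have to connect. The reaction is `FC(F)(F)[C:4](=[CH2:3])/[C:8](Cl)=[CH:5]\[CH3:9]>>FC(F)(F)/[C:4]([CH3:3])=[C:8](\Cl)[CH:5]=[CH2:9]`. H9 sits on C9, the methyl carbon at one end of a conjugated chain, and in the product it stands on C3, the carbon at the other end. H9-C9 breaks and H9-C3 forms. C9-C5 and C8-C4 rise to double bonds, while C5-C8 and C4-C3 drop to single bonds. The trifluoromethyl group sits on C4 and the chlorine on C8, and both groups keep their carbons. The step drawn here, read from left to right, is a [1,5]-sigmatropic hydrogen shift.

The forecaster pictured C3, C4, C8, C5, C9 and H9 closed into a cyclic transition state. It reasoned that the chain would have to turn about C4-C8 for its ends to reach each other, and it expected that turn to cost some free energy. The forecaster thought the trifluoromethyl group and the chlorine would be felt only weakly, as spectators to the passage of the hydrogen. It reasoned that the overall change should be close to thermoneutral, with the product slightly uphill. A central transition state should come from that balance, with H9 roughly midway between C3 and C9. The forecaster expected both partial bonds to be stretched to a like extent, with H9-C3 marginally longer than H9-C9 because the product would lie slightly uphill, but this reasoning mistakenly runs Hammond's postulate backwards: an uphill step points to a later transition state, with a shorter forming bond. The forecaster reasoned that the barrier should stand a little above that of a simple parent chain, given the cost of the turn and the room the trifluoromethyl group would take up.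

Now the energies. The setting, unless another is named: free energy (harmonic, 1 M), ωB97M-V/def2-TZVP//B3LYP-D3(BJ)/def2-SVP, the gas phase, with a barrier measured from the minimum at the reactant end of the path. For the passage of H9 from C9 to C3, the calculation gives a 38.8 kcal/mol barrier at ωB97M-V/def2-TZVP//B3LYP-D3(BJ)/def2-SVP in the gas phase, in free energy (harmonic, 1 M), above the minimum at the reactant end of the path. The blind forecast of 38.0 kcal/mol for the barrier in free energy (harmonic, 1 M) above the minimum at the reactant end of the path at ωB97M-V/def2-TZVP//B3LYP-D3(BJ)/def2-SVP in the gas phase came out 0.8 kcal/mol too low, which counts as a hit. The step as drawn carries a reaction energy of 2.7 kcal/mol at ωB97M-V/def2-TZVP//B3LYP-D3(BJ)/def2-SVP in the gas phase, in free energy (harmonic, 1 M), between the minima at the two ends of the path. The path runs in one stage.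

The next question is where the hydrogen stands at the saddle point. On the departing side, the optimised structures have H9-C9 measuring 1.10 Å at the reactant end of the path and H9-C9 measuring 1.43 Å at the transition state. The forecast of 1.41 Å for H9-C9 came out 0.02 Å too short, which counts as a hit. On the receiving side they have H9-C3 measuring 1.41 Å and H9-C3 measuring 1.10 Å at the product end of the path. The blind forecast of 1.43 Å for H9-C3 at the transition state came out 0.02 Å too long, which counts as a hit.

Bonding across the whole chain comes next. Bond orders are Wiberg bond orders in the IAO basis and charges are IAO charges, at B3LYP-D3(BJ)/def2-SVP. The two bonds to the hydrogen carry an H9-C3 bond order of 0.47 at the transition state and an H9-C9 bond order of 0.46. Along the carbon chain stand a C9-C5 bond order of 1.38 and a C8-C4 bond order of 1.37. The other chain bonds have a C5-C8 bond order of 1.44 and a C4-C3 bond order of 1.36. On the departing end, the calculation shows C9 with a charge of -0.39 e at the reactant end of the path and C9 with a charge of -0.33 e at the transition state. On the receiving end, it shows C3 with a charge of -0.25 e at the reactant end of the path and C3 with a charge of -0.33 e at the transition state. The travelling atom itself appears as H9 with a charge of 0.14 e at the reactant end of the path and H9 with a charge of 0.15 e at the transition state.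

How far have the two bonds to the hydrogen come? H9-C9 stands at 52% of its change in bond order, and H9-C3 stands at 49% of its change in bond order. On average the two forming and breaking bonds stand at 51% of their change in bond order, with a synchronicity of 0.97 at the transition state. H9-C9 and H9-C3 are about equally far along at the transition state. The blind forecast that the transition state would be central holds: the saddle point is central.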